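The question is how high the barrier of this step stands and what that height depends on: `Cl[c:1]1o[cH:5][cH:3][cH:6]1.N#Cc1cccc([CH:4]=[O:8])c1>>N#Cc1cccc([C@@H:4]2[C@@:1]3(Cl)O[C@H:5]([CH:3]=[CH:6]3)[O:8]2)c1`. C1 of the furan ring carries the chlorine and is bonded to the ring oxygen, as is C5, which carries a hydrogen. C4 is the aldehyde carbon, double-bonded to O8 and attached to a benzene ring with a cyano group meta to it. Two bonds form, C1-C4 and C5-O8, so the ring oxygen ends up as a one-atom bridge between C1 and C5. C4-O8 drops to a single bond, C1-C6 and C3-C5 drop to single bonds, and C6-C3 rises to a double bond. The step drawn here, read from left to right, is a hetero-Diels-Alder reaction of a diene with a heterodienophile.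

From these structures one would expect a costly step. The forecaster reasoned that the furan ring would give up its aromatic stabilisation. It reasoned that the carbonyl group would be a reluctant partner, trading a strong double bond for two single bonds. The cyano group should make the aldehyde somewhat more willing. The forecaster judged that the two new bonds would outweigh the losses of the ring and of the carbonyl's conjugation with the aryl ring, leaving the step downhill.

Now the height itself. For what follows, here the level is ωB97M-V/def2-TZVP//B3LYP-D3(BJ)/def2-SVP in the gas phase, energies are told in electronic energy and a barrier is measured from the separated molecules, save where something else is named. In the calculation the saddle point stands at a barrier of 22.1 kcal/mol above the separated molecules, in electronic energy at ωB97M-V/def2-TZVP//B3LYP-D3(BJ)/def2-SVP in the gas phase. The blind forecast of 27.0 kcal/mol for the barrier in electronic energy above the separated molecules at ωB97M-V/def2-TZVP//B3LYP-D3(BJ)/def2-SVP in the gas phase came out 4.9 kcal/mol too high.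

The complex of the two partners offers another starting point. The same saddle point lies at a barrier of 27.3 kcal/mol above the complex of the two partners, in electronic energy at ωB97M-V/def2-TZVP//B3LYP-D3(BJ)/def2-SVP in the gas phase. As for the gap between the two zeros, counted from the complex of the two partners the barrier in electronic energy at B3LYP-D3(BJ)/def2-SVP in the gas phase is 7.6 kcal/mol higher than counted from the separated molecules. The depth of the complex is no sharp number here: in a double-zeta basis close partners borrow each other's basis functions, and that lowers both the complex and the transition state by a few kcal/mol against the separated molecules.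

The level of theory comes next, on unchanged geometries. Across the four levels, the barrier in electronic energy above the separated molecules in the gas phase, always with the saddle point and the minima on both sides as optimised at B3LYP-D3(BJ)/def2-SVP, comes to 20.8 kcal/mol at B3LYP-D3(BJ)/def2-SVP, 21.2 kcal/mol at M06-2X/6-311+G(d,p), 25.9 kcal/mol at ωB97X-D/def2-TZVP and 22.1 kcal/mol at ωB97M-V/def2-TZVP. In the first comparison, set against B3LYP-D3(BJ)/def2-SVP, M06-2X/6-311+G(d,p)//B3LYP-D3(BJ)/def2-SVP moves the barrier, counted from the separated molecules, by 0.4 kcal/mol: the two values count as about the same; both barriers are in electronic energy in the gas phase. In the second, set against B3LYP-D3(BJ)/def2-SVP, ωB97X-D/def2-TZVP//B3LYP-D3(BJ)/def2-SVP raises the barrier, counted from the separated molecules, by 5.1 kcal/mol; both barriers are in electronic energy in the gas phase.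

That leaves the far end of the step. The step has a reaction energy of -0.1 kcal/mol between the separate, relaxed molecules of the two sides, in electronic energy at ωB97M-V/def2-TZVP//B3LYP-D3(BJ)/def2-SVP in the gas phase. The blind forecast of -3.0 kcal/mol for the reaction energy in electronic energy between the separate, relaxed molecules of the two sides at ωB97M-V/def2-TZVP//B3LYP-D3(BJ)/def2-SVP in the gas phase came out 2.9 kcal/mol too low. The path has a reaction energy of 5.2 kcal/mol between the minima at the two ends of the path, in electronic energy at ωB97M-V/def2-TZVP//B3LYP-D3(BJ)/def2-SVP in the gas phase. The same path shows a reaction energy of 12.5 kcal/mol between the minima at the two ends of the path, in electronic energy at B3LYP-D3(BJ)/def2-SVP in the gas phase.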